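Let us put the step on the board and read it slowly: `C[C:9](C)=[N+:3](C1CCCC1)[BH3-:6]>>C[CH:9](C)[N:3](C1CCCC1)[BH2:6]`. On the left, C9 carries two methyl groups and a double bond to N3. N3 in turn carries a cyclopentyl group and the boron atom B6, and the drawing gives N3 a positive formal charge and B6 a negative one. B6 holds three hydrogens, and H6 is the one that moves. On the right the formal charges are gone: C9 holds its two methyl groups, N3 and the former H6, while B6 holds two hydrogens and N3. The cyclopentyl group stays on N3 on both sides. As drawn, from left to right, this step is a hydride shift from boron to carbon in the Lewis adduct of a borane and an imine. The step starts from the Lewis adduct of the borane and the imine, and the B-N bond stays; the saddle point and the path are computed here for that adduct alone, in the gas phase.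

Now we compare the two sides atom by atom. B6-H6 breaks and H6-C9 forms. C9-N3 drops to a single bond. C9 and B6 are both joined to N3, on the left and on the right alike, so H6 goes from one neighbour of N3 to the other.

Let us agree on our terms for whatever goes on the board from here. Energies are given in electronic energy at B3LYP-D3(BJ)/def2-SVP in the gas phase and a barrier is counted from the minimum at the reactant end of the path, unless something else is named. Charges are IAO charges and bond orders are Wiberg bond orders in the IAO basis.

Where does the transition state lie on the way of H6 from B6 to C9? The transition state lies at 13% of the stretch of the path in which the bonds change. And how high does that point stand? The calculation finds a barrier of 24.5 kcal/mol above the minimum at the reactant end of the path, in electronic energy at B3LYP-D3(BJ)/def2-SVP in the gas phase. The same saddle point carries a barrier of 22.8 kcal/mol above the minimum at the reactant end of the path, in electronic energy at ωB97M-V/def2-TZVP//B3LYP-D3(BJ)/def2-SVP in the gas phase. How much of the change in B6-H6 and H6-C9 has happened at the transition state? At the transition state the two forming and breaking bonds stand, on average, at 12% of their change in bond order; under 40% counts as early and over 60% as late, so it is early; the per cent of the stretch measures something else, the place on the way. Along the path the bonds change in one stage.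

We walk the path from the reactant end now, with our eyes on H6, B6 and C9. Once 25% of the stretch of the path in which the bonds change lies behind, the electronic energy at B3LYP-D3(BJ)/def2-SVP in the gas phase has come to 23.7 kcal/mol above the minimum at the reactant end of the path; H6-C9 measures 1.69 Å (bond order 0.21), B6-H6 measures 1.29 Å (0.66). Then we come back to H6 and read its distances to C9 and to B6 once more. Once 99% of that stretch lies behind, the energy has come to 6.1 kcal/mol; H6-C9 measures 1.12 Å (bond order 0.87), B6-H6 measures 1.99 Å (0.04). At 99% of that stretch the path is not yet at its end: the energy there lies 29.8 kcal/mol above the minimum at the product end of the path. The step comes out with a reaction energy that comes to -23.7 kcal/mol between the minima at the two ends of the path, in electronic energy at B3LYP-D3(BJ)/def2-SVP in the gas phase.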